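`O=Cc1ccc([C:1]#[N+:8][S-:5])cc1.Br[C:9]#[CH:2]`

Which bonds have to be made and broken between C1, C2, S5 and C9 in `O=Cc1ccc([C:1]#[N+:8][S-:5])cc1.Br[C:9]#[CH:2]>>O=Cc1ccc(-[c:1]2[n:8][s:5][c:9](Br)[cH:2]2)cc1`?

As drawn, from left to right, this step is a 1,3-dipolar cycloaddition of a nitrile sulfide to an alkyne.

Two bonds have to be made: C1-C2 and S5-C9. No pair of atoms comes apart; the two bonds drawn triple on the left, C1-N8 and C2-C9, stand as ring bonds on the right. Take the left side one molecule at a time. One reactant, `O=Cc1ccc([C:1]#[N+:8][S-:5])cc1`, is a benzene ring with an aldehyde group on one carbon and, para to it, a chain of three atoms. C1 is bonded to the benzene ring and triple-bonded to N8, N8 carries a positive formal charge, and S5, bonded to N8 alone, carries a negative one. The other reactant, `[CH:2]#[C:9]Br`, is bromoacetylene: C9 carries the bromine and C2 the hydrogen. The new C1-C2 bond joins the carbon that bears the benzene ring to the carbon that bears the hydrogen, and the new S5-C9 bond joins sulfur to the carbon that bears the bromine. The product, `O=Cc1ccc(-[c:1]2[cH:2][c:9](Br)[s:5][n:8]2)cc1`, is an isothiazole, a five-membered ring of three carbons, one nitrogen and one sulfur. Neither N8 nor S5 carries a formal charge there.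

By reaction energy is meant the difference between the separate, relaxed molecules of the two sides; all energies are electronic energies in the gas phase; both levels are run on one set of geometries, from B3LYP-D3(BJ)/def2-SVP. At M06-2X/def2-TZVP this step's reaction energy is -84.7 kcal/mol; at ωB97M-V/def2-TZVP it is -91.9 kcal/mol: a shift of -7.2 kcal/mol. In this class, with 396 steps counted, the same change of level shifts the reaction energy by -6.8 kcal/mol in the median, by -7.8 kcal/mol to -5.9 kcal/mol in eight of ten; this step is among those counted and lies inside that span. On a further step of the class, take 6.8 kcal/mol off its reaction energy at M06-2X/def2-TZVP to estimate the one at ωB97M-V/def2-TZVP, give or take 1.0 kcal/mol, that span's farthest reach from its median; the margin is on the shift between the two levels alone, not on how accurate either level is. On this step: -84.7 kcal/mol less 6.8 kcal/mol gives -91.5 kcal/mol, against -91.9 kcal/mol at ωB97M-V/def2-TZVP; 0.4 kcal/mol apart, inside the margin.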